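In the azide `COC[N:2]=[N+:9]=[N-:4]`, a methoxymethyl group sits on N2, N9 carries the formal positive charge, and N4 at the open end of the chain carries the formal negative charge. In the alkyne `CCOC[C:6]#[CH:7]`, an ethoxymethyl group sits on C6, while C7 at the end of the triple bond carries a hydrogen. Read from left to right, the step is `COC[N:2]=[N+:9]=[N-:4].CCOC[C:6]#[CH:7]>>CCOC[c:6]1[n:2](COC)[n:9][n:4][cH:7]1`. As drawn, from left to right, this step is a 1,3-dipolar cycloaddition of an azide to an alkyne. As drawn, N2-C6 forms and N4-C7 forms, and these two new bonds close a ring of five atoms in the product: N2, N9, N4, C7 and C6. The methoxymethyl group stays on N2 and the ethoxymethyl group stays on C6, so the two groups stand on neighbouring ring atoms. At the saddle point, the reacting atoms form a ring of five atoms.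

The saddle point and the minima on both sides were optimised at B3LYP-D3(BJ)/def2-SVP, and every other level named below is a single point on those geometries. For the energies, the level is B3LYP-D3(BJ)/def2-SVP in the gas phase, the energies are given in electronic energy and a barrier is counted from the separated molecules, unless something else is named. How high is the barrier at the level of the geometry itself? What does each single point give for this saddle point, and how far does that number lie from the first one?

The optimisation level gives a barrier of 9.7 kcal/mol at B3LYP-D3(BJ)/def2-SVP in the gas phase, in electronic energy, above the separated molecules. The first single point returns a barrier of 16.9 kcal/mol at B3LYP/6-31G(d)//B3LYP-D3(BJ)/def2-SVP in the gas phase, in electronic energy, above the separated molecules. Next comes a barrier of 15.1 kcal/mol at B3LYP-D3(BJ)/def2-TZVP//B3LYP-D3(BJ)/def2-SVP in the gas phase, in electronic energy, above the separated molecules. A third single point yields a barrier of 14.3 kcal/mol at PBE0-D3(BJ)/def2-TZVP//B3LYP-D3(BJ)/def2-SVP in the gas phase, in electronic energy, above the separated molecules. The last of the four returns a barrier of 18.6 kcal/mol at ωB97X-D/def2-TZVP//B3LYP-D3(BJ)/def2-SVP in the gas phase, in electronic energy, above the separated molecules.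

Now the reaction energies, from the azide and the alkyne to the finished ring. The optimisation level assigns the step a -78.9 kcal/mol reaction energy at B3LYP-D3(BJ)/def2-SVP in the gas phase, in electronic energy, between the separate, relaxed molecules of the two sides. The first single point gives a -71.5 kcal/mol reaction energy at B3LYP/6-31G(d)//B3LYP-D3(BJ)/def2-SVP in the gas phase, in electronic energy, between the separate, relaxed molecules of the two sides. The second gives a -68.5 kcal/mol reaction energy at B3LYP-D3(BJ)/def2-TZVP//B3LYP-D3(BJ)/def2-SVP in the gas phase, in electronic energy, between the separate, relaxed molecules of the two sides. The third gives a -79.1 kcal/mol reaction energy at PBE0-D3(BJ)/def2-TZVP//B3LYP-D3(BJ)/def2-SVP in the gas phase, in electronic energy, between the separate, relaxed molecules of the two sides. The fourth gives a -75.5 kcal/mol reaction energy at ωB97X-D/def2-TZVP//B3LYP-D3(BJ)/def2-SVP in the gas phase, in electronic energy, between the separate, relaxed molecules of the two sides.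

What remains is the distance of each barrier from the level of the geometry. For the first single point, in electronic energy in the gas phase, the change from B3LYP-D3(BJ)/def2-SVP to B3LYP/6-31G(d)//B3LYP-D3(BJ)/def2-SVP raises the barrier, counted from the separated molecules, by 7.2 kcal/mol. For the second, in electronic energy in the gas phase, the change from B3LYP-D3(BJ)/def2-SVP to B3LYP-D3(BJ)/def2-TZVP//B3LYP-D3(BJ)/def2-SVP raises the barrier, counted from the separated molecules, by 5.4 kcal/mol. For the third, in electronic energy in the gas phase, the change from B3LYP-D3(BJ)/def2-SVP to PBE0-D3(BJ)/def2-TZVP//B3LYP-D3(BJ)/def2-SVP raises the barrier, counted from the separated molecules, by 4.6 kcal/mol. For the fourth, in electronic energy in the gas phase, the change from B3LYP-D3(BJ)/def2-SVP to ωB97X-D/def2-TZVP//B3LYP-D3(BJ)/def2-SVP raises the barrier, counted from the separated molecules, by 8.9 kcal/mol.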